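Groups on the reacting atoms, as drawn: `C[C:5]1=[CH:3][C@H:7](c2ccc(C(F)(F)F)cc2)[O:6]1>>C[C:5](/[CH:3]=[CH:7]/c1ccc(C(F)(F)F)cc1)=[O:6]`. C5 carries the methyl group. C7 carries one hydrogen and a phenyl ring with a trifluoromethyl group para to the attachment point. C3 sits between them with its own hydrogen, and O6 bridges C5 and C7. The reactant holds a four-membered ring with one oxygen in it. C7 is drawn as a stereocentre on the left and as a doubly bonded carbon on the right. Reading across, O6-C7 breaks, O6-C5 rises to a double bond, C3-C7 rises to a double bond, and C5-C3 drops to a single bond. The step drawn here, read from left to right, is a four-electron ring opening of a 2H-oxete.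

How high is the saddle point between these two structures? Does its number move with the kind of energy, and with the place where the count starts? Energies are given in electronic energy at ωB97M-V/def2-TZVP//B3LYP-D3(BJ)/def2-SVP in the gas phase, unless something else is named, and a barrier is counted from the reactant at its lowest located minimum. The calculation gives a barrier of 22.7 kcal/mol in electronic energy above the reactant at its lowest located minimum at ωB97M-V/def2-TZVP//B3LYP-D3(BJ)/def2-SVP in the gas phase.

Now one kind of energy at a time, all for this same saddle point. Zero-point energy is the vibrational energy that a molecule retains in its lowest vibrational state. With that term included, the saddle point stands at a barrier of 21.3 kcal/mol in electronic energy with zero-point energy above the reactant at its lowest located minimum at ωB97M-V/def2-TZVP//B3LYP-D3(BJ)/def2-SVP in the gas phase. Going from electronic energy to electronic energy with zero-point energy at B3LYP-D3(BJ)/def2-SVP in the gas phase lowers the barrier, counted from the reactant at its lowest located minimum, by 1.4 kcal/mol. Enthalpy is next, with a barrier of 21.3 kcal/mol in enthalpy above the reactant at its lowest located minimum at ωB97M-V/def2-TZVP//B3LYP-D3(BJ)/def2-SVP in the gas phase. For free energy the calculation has a barrier of 21.9 kcal/mol in free energy (harmonic, 1 atm) above the reactant at its lowest located minimum at ωB97M-V/def2-TZVP//B3LYP-D3(BJ)/def2-SVP in the gas phase. Going from electronic energy to free energy (harmonic, 1 atm) at B3LYP-D3(BJ)/def2-SVP in the gas phase moves the barrier, counted from the reactant at its lowest located minimum, by 0.8 kcal/mol, which counts as about the same. Now the low modes: going from electronic energy to free energy (low modes after Grimme, 1 atm) at B3LYP-D3(BJ)/def2-SVP in the gas phase lowers the barrier, counted from the reactant at its lowest located minimum, by 1.2 kcal/mol. That treatment places the saddle point at a barrier of 21.5 kcal/mol in free energy (low modes after Grimme, 1 atm) above the reactant at its lowest located minimum at ωB97M-V/def2-TZVP//B3LYP-D3(BJ)/def2-SVP in the gas phase. Then the standard state, where the harmonic treatment has a barrier of 21.9 kcal/mol in free energy (harmonic, 1 M) above the reactant at its lowest located minimum at ωB97M-V/def2-TZVP//B3LYP-D3(BJ)/def2-SVP in the gas phase. The Grimme treatment has a barrier of 21.5 kcal/mol in free energy (low modes after Grimme, 1 M) above the reactant at its lowest located minimum at ωB97M-V/def2-TZVP//B3LYP-D3(BJ)/def2-SVP in the gas phase.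

Where does the count start? There is one molecule on the left, so there is no pair of partners to think about. The minimum at the reactant end of the path is a starting point of its own, and counting from it the computed value is a barrier of 22.7 kcal/mol in electronic energy above the minimum at the reactant end of the path at ωB97M-V/def2-TZVP//B3LYP-D3(BJ)/def2-SVP in the gas phase.

Last, where the step leads. The step has a reaction energy of -26.0 kcal/mol in electronic energy between the minima at the two ends of the path at ωB97M-V/def2-TZVP//B3LYP-D3(BJ)/def2-SVP in the gas phase. It also has a reaction energy of -31.2 kcal/mol in electronic energy between the minima at the two ends of the path at B3LYP-D3(BJ)/def2-SVP in the gas phase.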